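How far along its path does the saddle point of this step lie, and does that go with the other steps of its class?

Let us take it slowly, and start at the reactant end of the path, before any bond has started to change. The molecule there is `CO[B:7]([CH2:9]/[CH:1]=[CH:5]/[N+](=O)[O-])OC`. Read it outward from the boron. B7 carries two methoxy groups, each bound through its oxygen, and one carbon, the methylene carbon C9. C9 is joined to C1 by a single bond, and C1 is joined to C5 by a double bond. C9 bears two hydrogens, C1 bears one, and C5 bears one hydrogen and the nitro group. The nitro group is drawn with a formal positive charge on nitrogen and a formal negative charge on one oxygen. So there is a chain of three carbons with boron on one end and the nitro group on the other.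

Now look at the whole step as drawn: `CO[B:7](OC)[CH2:9]/[CH:1]=[CH:5]/[N+](=O)[O-]>>CO[B:7](OC)[C@@H:5]([N+](=O)[O-])[CH:1]=[CH2:9]`. The product, without its labels, is `C=C[C@@H](B(OC)OC)[N+](=O)[O-]`.

As drawn, from left to right, this step is a 1,3-borotropic shift of an allylboron compound.

Let us follow the labels across the arrow, one bond at a time. B7-C5 forms. B7-C9 breaks. That makes one bond formed and one bond broken, and boron stands at one end of each. Inside the chain, C9-C1 rises to a double bond and C1-C5 drops to a single bond. The carbon-carbon double bond therefore stands at the other end of the chain in the product, and C9 is now a methylene end that carries two hydrogens and no other group.

Now for what the reacting atoms bear. The two methoxy groups stay on B7 on both sides of the arrow. The nitro group stays on C5, with its formal charges as they were. So the carbon that receives the boron is the same carbon that bears the nitro group. In the product C5 carries four different groups: B7, the nitrogen of the nitro group, C1 and one hydrogen. It is drawn as a stereocentre with one configuration. C1, the middle carbon of the chain, bears its one hydrogen on both sides of the arrow.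

Energies are electronic, at B3LYP-D3(BJ)/def2-SVP in the gas phase, counted from the minimum at the reactant end of the path; how far a bond has come means the share made of its change in Wiberg bond order between the path's two ends. 38.8 kcal/mol up to the saddle point, +5.4 kcal/mol from end to end of the path. The saddle point in numbers: B7-C5 1.93 Å (bond order 0.42) and B7-C9 2.01 Å (bond order 0.37). There the two forming and breaking bonds have come 54% of their way on the mean; in its class, 135 steps computed alike, the median is 54% and eight of ten lie between 49% and 59%: this step lies inside that span. Up to a reaction energy of +4.5 kcal/mol, their median, these steps make up the less uphill half, with saddle points at a median of 52%; the other half at 54%: 2 points apart, the less uphill half the less far along, but step by step the tie is weak (a correlation of +0.49 between reaction energy and progress; under +0.50): in this class the two halves do not part clearly; this step is of the more uphill half. Three classes computed alike, in the order of their median reaction energies, each with that median and with the median of how far the bonds have come at its saddle points: a 1,3-dipolar cycloaddition of an azomethine imine to an alkene, 126 steps: -37.4 kcal/mol, 31%; a hetero-Diels-Alder reaction of a diene with a heterodienophile, 617 steps: -15.4 kcal/mol, 43%; this step's class, 135 steps: +4.5 kcal/mol, 54%. Within 5 points of the median of this step's class: there lie eight of ten or more of its steps, and so much a next step of the class has to allow for.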